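Start with `NCC=O` as drawn, labelled `[CH:3](=[O:5])[CH2:8][NH2:7]`. C3 is an aldehyde carbon: it carries the oxygen O5, one hydrogen H3, and the methylene carbon C8. C8 in turn bears the amino nitrogen N7, and H7 is one of the hydrogens on that nitrogen. The products are `[C-:3]#[O+:5]`, `[CH2:8]=[NH:7]` and `[H][H]`, so the small chain comes apart into three molecules. For that, C3-H3 breaks, N7-H7 breaks and C8-C3 breaks, while H7-H3 forms. The atoms H3, C3, C8, N7 and H7 make up a ring of five at the transition state, and O5 stands outside that ring.

What would one expect from the structures alone? The forecaster reasoned that cutting a bond from carbon to hydrogen and a bond from nitrogen to hydrogen at once would be only partly repaid by the new bond between the hydrogens and by the strengthened carbon-oxygen bond. It thought that the small ring would make it awkward for the two hydrogens to meet. The forecaster argued that the amino group should ease things, because nitrogen would give up a hydrogen readily when it could form a double bond to carbon. The price was still expected to be that of a costly fragmentation. On the sequence, the forecaster pictured the two hydrogens pairing up while their old bonds stretched, and it thought that the carbon-carbon bond would lengthen decisively only once the aldehyde carbon had begun to shed its hydrogen. The forecaster concluded that the path would show two stages through a single saddle. The saddle was expected to sit midway in geometry.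

Now to the computed path, with two conventions up front. Throughout, the level is B3LYP-D3(BJ)/def2-SVP in the gas phase and the energies are given in electronic energy, unless something else is named; a barrier is counted from the minimum at the reactant end of the path. Also, by bond order is meant the Wiberg bond order in the IAO basis.

The place to look in the middle of the path is the ring of five, where both hydrogens sit between their old partners and each other. There, 51% into the stretch of the path in which the bonds change, the electronic energy at B3LYP-D3(BJ)/def2-SVP in the gas phase stands at 66.7 kcal/mol above the minimum at the reactant end of the path; H7-H3 is 0.98 Å long (bond order 0.44), C3-H3 is 1.64 Å long (0.34), N7-H7 is 1.34 Å long (0.45), C8-C3 is 2.16 Å long (0.39). The top of the climb is close by: the calculation gives a barrier of 66.9 kcal/mol in electronic energy above the minimum at the reactant end of the path at B3LYP-D3(BJ)/def2-SVP in the gas phase. A single-point energy on the same geometry yields a barrier of 71.6 kcal/mol in electronic energy above the minimum at the reactant end of the path at ωB97M-V/def2-TZVP//B3LYP-D3(BJ)/def2-SVP in the gas phase. On the height, the blind forecast of 70.0 kcal/mol for the barrier in electronic energy above the minimum at the reactant end of the path at B3LYP-D3(BJ)/def2-SVP in the gas phase was 3.1 kcal/mol too high.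

Where does the saddle stand among the bond changes? The transition state lies at 53% of the stretch of the path in which the bonds change. The blind forecast that the transition state would be central holds: judged by how far the bond changes have come, the transition state is central.

Do the hydrogens pair up ahead of the carbon-carbon cleavage? Regarding the sequence of these two bonds, the forecast that H7-H3 would change before C8-C3 along the path has the numbers leaning against it: the bond orders in the middle of the path put C8-C3 ahead, though the lead is not large enough on every measure for a firm call. As for the number of stages, the forecast that the path would run in two stages does not hold: along the path the bonds change in one stage.

What remains is the product end, where the question is how the three fragments stand relative to one another and what the energy is there. Close to the end of the stretch, 97% into the stretch of the path in which the bonds change, the electronic energy at B3LYP-D3(BJ)/def2-SVP in the gas phase stands at 50.8 kcal/mol above the minimum at the reactant end of the path; H7-H3 is 0.77 Å long (bond order 0.92), C3-H3 is 2.35 Å long (0.02), N7-H7 is 1.98 Å long (0.06), C8-C3 is 2.39 Å long (0.09).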